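The bonds to be made in `CS[CH:5]=[C:2]=O.CO[C:3](OC)=[CH2:7]>>CO[C:3]1(OC)[C:2](=O)[C@H:5](SC)[CH2:7]1` are C5-C7 and C2-C3. As drawn, from left to right, this step is a [2+2] cycloaddition of a ketene with an alkene to a cyclobutanone. The ketene `CS[CH:5]=[C:2]=O` is a chain of three cumulated atoms: C5, C2 and the carbonyl oxygen. C2 carries that oxygen and C5, and it has no further substituent. C5 carries one hydrogen and a methylthio group, attached through sulfur. The alkene `[CH2:7]=[C:3](OC)OC` has its double bond between C3 and C7. C3 carries two methoxy groups, each attached through oxygen, and C7 is a methylene end with two hydrogens. The labels fix how the partners are paired: C5, the end of the ketene that bears sulfur, is joined to the methylene end C7, and the carbonyl carbon C2 is joined to C3, the carbon that bears the methoxy groups. C5-C2 drops to a single bond, and C3-C7 drops to a single bond. The carbon-oxygen double bond at C2 is drawn on both sides of the arrow, as are the carbon-sulfur bond at C5 and the two carbon-oxygen single bonds at C3. The product `CO[C:3]1(OC)[CH2:7][C@@H:5](SC)[C:2]1=O` has one new ring, of four carbon atoms. Its ketone carbon C2 now stands between C3, with the two methoxy groups, and C5, which is a stereocentre drawn as one configuration and bears the hydrogen and the methylthio group. Counted from the separated molecules: electronic energies, gas phase, geometries from B3LYP-D3(BJ)/def2-SVP throughout. From M06-2X/def2-TZVP to ωB97M-V/def2-TZVP this step's barrier goes from 28.4 kcal/mol to 28.8 kcal/mol: by +0.4 kcal/mol. Its class, 87 steps computed alike, has a median of +0.1 kcal/mol for that change, with eight of ten from -0.5 kcal/mol to +0.5 kcal/mol: this step lies inside that span. Between M06-2X/def2-TZVP and ωB97M-V/def2-TZVP the class's median move is small, +0.1 kcal/mol: on a next step of this class computed alike it is the allowance that counts: 0.6 kcal/mol around the barrier at M06-2X/def2-TZVP with the median added, as in eight of ten or more of these steps. This step's own sum, 28.5 kcal/mol, misses its barrier at ωB97M-V/def2-TZVP by 0.3 kcal/mol: within the allowance; taken as it is, the barrier at M06-2X/def2-TZVP misses that at ωB97M-V/def2-TZVP by 0.4 kcal/mol; this step is itself among the 87 steps counted.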